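`CC(C)[CH-:1][S@+:8](C)[CH:6](C)[CH3:7]`

You ask: how high is the barrier of this step, and is it one number or several?

Begin with the drawing. C1 carries the negative charge, one hydrogen and an isopropyl group, and it sits directly on the positively charged sulfur S8. S8 also bears a methyl group and a second isopropyl group, attached through C6. C6 keeps a methyl group of its own, and beside it stands the methyl carbon C7, which holds H7. The whole reaction as drawn is `CC(C)[CH-:1][S@+:8](C)[CH:6](C)[CH3:7]>>CC(C)[CH2:1][S:8]C.C[CH:6]=[CH2:7]`.

As drawn, from left to right, this step is an alpha',beta elimination of a free sulfonium ylide over five centres, the ylide carbon taking the beta hydrogen, giving an alkene and a sulfide.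

Reading the two sides against each other, H7-C1 forms, H7-C7 breaks, C6-S8 breaks, and C7-C6 rises to a double bond. The atoms C1, S8, C6, C7 and H7 make up a ring of five atoms at the transition state.

What might one say before any calculation? From the structures one would expect the carbanion at C1 to be a strong internal base. The forecaster reasoned that the proton transfer should be intrinsically easy. It thought that a primary methyl carbon would be not especially acidic. The forecaster argued that a secondary carbon-sulfur bond should be relatively weak. The forecaster judged that the ring would need some bending at the transferring hydrogen. For the overall energy, one would expect a carbanion next to a positive sulfur to collapse readily into two neutral molecules. The forecaster reasoned that this neutralization of charge should be strongly favourable. It reasoned that the bond bookkeeping would be close to balanced.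

Now for your number, and the convention comes first: unless something else is named, an energy here is an electronic energy at ωB97M-V/def2-TZVP on geometries from B3LYP-D3(BJ)/def2-SVP in the gas phase and a barrier is counted from the reactant at its lowest located minimum. For this saddle point the calculation finds an 18.5 kcal/mol barrier at ωB97M-V/def2-TZVP//B3LYP-D3(BJ)/def2-SVP in the gas phase, in electronic energy, above the reactant at its lowest located minimum.

The blind forecast of 23.0 kcal/mol for the barrier in electronic energy above the reactant at its lowest located minimum at ωB97M-V/def2-TZVP//B3LYP-D3(BJ)/def2-SVP in the gas phase was 4.5 kcal/mol too high.

Is that the only number, then? One saddle point can carry several, all correct, each tied to its own method. Keeping the structures of the saddle point and of the minima on both sides as B3LYP-D3(BJ)/def2-SVP gave them, the barrier in electronic energy above the reactant at its lowest located minimum in the gas phase is 9.3 kcal/mol at B3LYP-D3(BJ)/def2-SVP, 10.4 kcal/mol at B3LYP/6-31G(d), 10.8 kcal/mol at PBE0-D3(BJ)/def2-SVP and 18.5 kcal/mol at ωB97M-V/def2-TZVP. Two of those values can also be read as shifts from the method that made the geometries. Set against B3LYP-D3(BJ)/def2-SVP, B3LYP/6-31G(d)//B3LYP-D3(BJ)/def2-SVP raises the barrier, counted from the reactant at its lowest located minimum, by 1.1 kcal/mol; both barriers are in electronic energy in the gas phase. Set against B3LYP-D3(BJ)/def2-SVP, PBE0-D3(BJ)/def2-SVP//B3LYP-D3(BJ)/def2-SVP raises the barrier, counted from the reactant at its lowest located minimum, by 1.5 kcal/mol; both barriers are in electronic energy in the gas phase.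

The last setting to vary is the surrounding medium, with two continuum models for each of two solvents. Going from the gas phase to a conductor-like polarizable continuum model of acetonitrile at B3LYP-D3(BJ)/def2-SVP, in electronic energy, moves the barrier, counted from the reactant at its lowest located minimum, by 0.8 kcal/mol: the two values count as about the same. With the other model of that solvent, going from the gas phase to the SMD (solvation model based on density) continuum model of acetonitrile at B3LYP-D3(BJ)/def2-SVP, in electronic energy, moves the barrier, counted from the reactant at its lowest located minimum, by 0.8 kcal/mol: the two values count as about the same. Turning to the second solvent, going from the gas phase to a conductor-like polarizable continuum model of toluene at B3LYP-D3(BJ)/def2-SVP, in electronic energy, moves the barrier, counted from the reactant at its lowest located minimum, by 0.4 kcal/mol: the two values count as about the same. Its other model completes the set: going from the gas phase to the SMD (solvation model based on density) continuum model of toluene at B3LYP-D3(BJ)/def2-SVP, in electronic energy, moves the barrier, counted from the reactant at its lowest located minimum, by 0.0 kcal/mol: the two values count as about the same.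

That leaves the question of where the step leads. The path ends at a reaction energy of -33.0 kcal/mol at ωB97M-V/def2-TZVP//B3LYP-D3(BJ)/def2-SVP in the gas phase, in electronic energy, between the minima at the two ends of the path. The geometry's own method shows a reaction energy of -36.0 kcal/mol at B3LYP-D3(BJ)/def2-SVP in the gas phase, in electronic energy, between the minima at the two ends of the path. The separated products show a reaction energy of -29.7 kcal/mol at ωB97M-V/def2-TZVP//B3LYP-D3(BJ)/def2-SVP in the gas phase, in electronic energy, between the separate, relaxed molecules of the two sides.

The blind forecast of -25.0 kcal/mol for the reaction energy in electronic energy between the separate, relaxed molecules of the two sides at ωB97M-V/def2-TZVP//B3LYP-D3(BJ)/def2-SVP in the gas phase was 4.7 kcal/mol too high.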